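`CO[C:2]1=[C:9](OC)[C@@H:1](c2ccoc2)[C:5]1=O`

Which bonds, C5-C1 among them, have to be made and broken in `CO[C:2]1=[C:9](OC)[C@@H:1](c2ccoc2)[C:5]1=O>>CO[C:2](/[C:9](OC)=[CH:1]/c1ccoc1)=[C:5]=O`?

The step drawn here, read from left to right, is an electrocyclic ring opening of a cyclobutenone to a vinylketene.

On the left stands a four-membered ring of C2, C9, C1 and C5. C5 is the ketone carbon, double-bonded to its oxygen and joined to C2 and C1. C2 and C9 are the two alkene carbons of the ring, and each carries a methoxy group. C1 is a stereocentre with one hydrogen and a furan ring, joined through a furan carbon that is not bonded to the furan oxygen. On the right stands an open chain with no four-membered ring. Its heavy atoms run from the ketene oxygen through C5 and C2 to C9 and C1, and the furan ring ends the chain at C1. C5-C1 breaks, and it is the one bond lost. No new pair of atoms is joined. C5-C2 rises to a double bond, which gives the ketene unit of oxygen, C5 and C2. C2-C9 drops to a single bond. C9-C1 rises to a double bond. C1 is now an alkene carbon and no stereocentre, and across C9-C1 the furan ring stands trans to C2.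

A reaction energy is the difference between the minima at the two ends of the path; only the level of the energy changes: the geometries are those of B3LYP-D3(BJ)/def2-SVP; electronic energies in the gas phase are used throughout.

From M06-2X/def2-TZVP to ωB97M-V/def2-TZVP this step's reaction energy goes from 14.4 kcal/mol to 16.7 kcal/mol; the shift is +2.3 kcal/mol.

Among the 127 steps counted for this class, the shift has a median of +2.6 kcal/mol, eight of ten from +2.1 kcal/mol to +3.4 kcal/mol; this step is among those counted and lies inside that span.

With a further step of this class in hand, its reaction energy at M06-2X/def2-TZVP plus 2.6 kcal/mol stands for the one at ωB97M-V/def2-TZVP, with a margin of 0.8 kcal/mol (how far the span above reaches from its median); that margin is on the change of level alone.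

Applied to this step, the rule turns 14.4 kcal/mol into 17.0 kcal/mol (plus 2.6 kcal/mol); the calculation at ωB97M-V/def2-TZVP has 16.7 kcal/mol, a gap of 0.3 kcal/mol, inside the margin.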